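On seeing the two structures, the forecaster thought of a cycloaddition in which a linear three-atom unit would add across an alkene and close a five-membered ring. The drawn structures supply the frame for that thought: partner A is `[CH:9]#[N+:2][O-:8]`, which bears N2, O8 and C9, and partner B is `[CH2:6]=[CH:4]C(=O)C(C)(C)C`, which bears C4 and C6. In the product C9 is joined to C4, the alkene carbon that carries the acyl group, and O8 is joined to the methylene end C6, so that C9, N2, O8, C6 and C4 make up the new heterocycle. The whole change, with its atom labels, is `[CH:9]#[N+:2][O-:8].CC(C)(C)C(=O)[CH:4]=[CH2:6]>>CC(C)(C)C(=O)[C@@H:4]1[CH:9]=[N:2][O:8][CH2:6]1`.

The forecaster reasoned that this sense of addition would be the electronically weaker of the two possible ones, on the mistaken premise that the strongest frontier interaction should place the carbon end of the three-atom unit on the methylene carbon (with this electron-poor alkene, that interaction places the nucleophilic oxygen end there). It expected the barrier to be raised somewhat on that account. The forecaster judged the three-atom unit to be very reactive, so that the purely electronic part of the climb should remain small. It reasoned that the free energy barrier would be set mainly by the translational and rotational freedom given up when two molecules become one. For the geometry, the forecaster pictured the carbon-carbon contact as the one that would be tighter at the saddle point, while the oxygen end was expected to stand at a greater distance. It argued that both contacts should still be long against their final values, and that a strongly exothermic reaction should place the saddle point early.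

The geometry is the natural place to begin with the calculated results. In the optimised saddle point the reacting atoms form a ring of five atoms, and the enone unit of partner B is s-cis. For the carbon-carbon contact the optimised structure has C9-C4 at 2.25 Å at the transition state, against C9-C4 at 1.52 Å at the product end of the path. On this distance, the blind forecast of 2.20 Å for C9-C4 at the transition state is 0.05 Å shorter than the calculated value and counts as a hit. The oxygen end of partner A is the second contact to examine, and the same structure shows O8-C6 at 2.23 Å, to be set beside O8-C6 at 1.45 Å at the product end of the path. The blind forecast of 2.40 Å for O8-C6 at the transition state is 0.17 Å longer than the calculated value.

Distances alone leave open how much bonding has developed, and a bond-order analysis addresses that question; by bond order is meant the Wiberg bond order in the IAO basis, by charge the IAO charge, at B3LYP-D3(BJ)/def2-SVP. By this measure the bond order of C9-C4 at the transition state, 0.28, and that of O8-C6, 0.27, are about the same. Expressed as progress, on average the two forming bonds stand at 29% of their change in bond order at the transition state, and the analysis assigns a synchronicity of 1.00 at the transition state. The bonds already present in the two partners can be read in the same way: the saddle point carries a C9-N2 bond order of 2.17 at the transition state, a C4-C6 bond order of 1.59 and an N2-O8 bond order of 1.43. Regarding the course of the path, the path has a single stage. As to where the saddle point lies along it, the blind forecast that the transition state would be early holds: the saddle point is early.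

What remains is the energy, and a convention is needed for it: unless something else is named, an energy here is a free energy (harmonic, 1 M) at ωB97M-V/def2-TZVP on geometries from B3LYP-D3(BJ)/def2-SVP in the gas phase, and a barrier is counted from the separated molecules. A decomposition of the electronic barrier into the cost of deforming each partner and the interaction between them is available, and in it the 18.2 kcal/mol of electronic energy to distort partner A, the 4.3 kcal/mol of electronic energy to distort partner B and the electronic interaction energy of -13.7 kcal/mol between them add up to the barrier of 8.8 kcal/mol in electronic energy above the separated molecules at B3LYP-D3(BJ)/def2-SVP in the gas phase. The frontier orbitals of the two partners were also evaluated, and the gap from the HOMO of partner B to the LUMO of partner A at B3LYP-D3(BJ)/def2-SVP, 7.1 eV, is larger than the gap from the HOMO of partner A to the LUMO of partner B at B3LYP-D3(BJ)/def2-SVP, 5.8 eV. What is shown here concerns this one regiochemical sense of addition only; the alternative sense is outside the present calculation. For the overall change from the two partners to the ring, the calculation yields a reaction energy in free energy (harmonic, 1 M) between the separate, relaxed molecules of the two sides at ωB97M-V/def2-TZVP//B3LYP-D3(BJ)/def2-SVP in the gas phase that comes to -31.0 kcal/mol. The quantity on which the case finally rests is a barrier in free energy (harmonic, 1 M) above the separated molecules at ωB97M-V/def2-TZVP//B3LYP-D3(BJ)/def2-SVP in the gas phase that comes to 23.8 kcal/mol. Against that figure, the blind forecast of 23.0 kcal/mol for the barrier in free energy (harmonic, 1 M) above the separated molecules at ωB97M-V/def2-TZVP//B3LYP-D3(BJ)/def2-SVP in the gas phase lies 0.8 kcal/mol under the calculated value and counts as a hit.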